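What has to change in `CC[C@H:7]([CH:1]=[CH2:6])[O:4][C:9](N(C)C)=[CH2:8]` to reach `CC/[CH:7]=[CH:1]\[CH2:6][CH2:8][C:9](N(C)C)=[O:4]`? C8-C6 forms, joining the two methylene ends. O4-C7 breaks, freeing the carbon that bears the ethyl group from the oxygen. Around these two events the double bonds move over. C9-O4 rises to a double bond and becomes the carbonyl of the dimethylamide group. C7-C1 rises to a double bond as well. C8-C9 drops to a single bond, and C1-C6 drops to a single bond. All of this belongs to a single step, written out as `CC[C@H:7]([CH:1]=[CH2:6])[O:4][C:9](N(C)C)=[CH2:8]>>CC/[CH:7]=[CH:1]\[CH2:6][CH2:8][C:9](N(C)C)=[O:4]`.

What does the arrangement of atoms look like at the top of the path? At the saddle point the reacting atoms C6, C1, C7, O4, C9 and C8 form a ring of six atoms, and its shape is a boat. The saddle point and the minima on both sides were optimised at B3LYP-D3(BJ)/def2-SVP in the gas phase; every other level named below is a single point on those structures.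

A sceptic now wants to know three things. How high is the barrier at the level of the geometry itself? What do the other levels make of the same structures? And by how much does each of them differ from the geometry's own level? Before any energy can be quoted its convention has to be fixed: what follows is electronic energy at B3LYP-D3(BJ)/def2-SVP in the gas phase wherever nothing else is named, with each barrier counted from the reactant at its lowest located minimum.

Now the barriers. In the calculation, keeping the structures of the saddle point and of the minima on both sides as B3LYP-D3(BJ)/def2-SVP gave them, the barrier in electronic energy above the reactant at its lowest located minimum in the gas phase is 22.0 kcal/mol at B3LYP-D3(BJ)/def2-SVP, 20.9 kcal/mol at B3LYP-D3(BJ)/6-31G(d) and 29.4 kcal/mol at M06-2X/def2-TZVP.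

What of the energy between the two sides of the reaction? The geometry's own level yields a reaction energy of -33.2 kcal/mol in electronic energy between the separate, relaxed molecules of the two sides at B3LYP-D3(BJ)/def2-SVP in the gas phase. With the other basis set under the same functional comes a reaction energy of -33.9 kcal/mol in electronic energy between the separate, relaxed molecules of the two sides at B3LYP-D3(BJ)/6-31G(d)//B3LYP-D3(BJ)/def2-SVP in the gas phase. The remaining level returns a reaction energy of -30.2 kcal/mol in electronic energy between the separate, relaxed molecules of the two sides at M06-2X/def2-TZVP//B3LYP-D3(BJ)/def2-SVP in the gas phase.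

That leaves the third question, the shifts of the barrier, taken in the same order of levels. As for the change of basis set, going from B3LYP-D3(BJ)/def2-SVP to B3LYP-D3(BJ)/6-31G(d)//B3LYP-D3(BJ)/def2-SVP, in electronic energy in the gas phase, lowers the barrier, counted from the reactant at its lowest located minimum, by 1.1 kcal/mol. As for the remaining level, going from B3LYP-D3(BJ)/def2-SVP to M06-2X/def2-TZVP//B3LYP-D3(BJ)/def2-SVP, in electronic energy in the gas phase, raises the barrier, counted from the reactant at its lowest located minimum, by 7.4 kcal/mol.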